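`CC[C:1]#[N+:6][CH2-:8].COC[CH:7]=[CH2:3]>>CC[C:1]1=[N:6][CH2:8][CH2:3][C@H:7]1COC`

`[CH:1]#[N+:6][CH2-:8].COC[CH:7]=[CH2:3]>>COC[C@H:7]1[CH:1]=[N:6][CH2:8][CH2:3]1`

One class holds both reactions shown: taken from left to right as drawn, either one is a 1,3-dipolar cycloaddition of a nitrile ylide to an alkene.

Same in both reactions: the alkene partner, with its methoxymethyl group on C7 and its terminal methylene C3, and the three-atom ylide chain C1, N6, C8. Left-hand side, each time: two separate molecules, the ylide with a formal positive charge on N6 and a formal negative charge on C8, plus the alkene. Right-hand side, each time: one neutral molecule, a five-membered ring holding a carbon-nitrogen double bond.

Bonds, for both reactions at once: C1-C7 forms and C8-C3 forms, neither of them present on the left. C7-C3 drops to a single bond. The carbon-nitrogen triple bond of the ylide is gone from the right-hand side.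

The one changed group: the ethyl member carries an ethyl group on C1, and the hydrogen member carries a hydrogen atom there. That places the group directly on an atom whose bonds change. On the left-hand side it sits on the triple-bonded end of the ylide; on the right-hand side it sits on the ring carbon between N6 and C7.

Reactants and products keep the structures optimised at B3LYP-D3(BJ)/def2-SVP, where their harmonic frequencies are computed as well; a difference of 1.0 kcal/mol or less is too close to call; above that, the lower reaction energy is the more negative or less positive one; what is compared throughout is the reaction energy at B3LYP-D3(BJ)/def2-SVP in the gas phase; right-hand side less left-hand side, taken between the separate, relaxed molecules of the two sides: that is either member's reaction energy; in the zero-point-corrected energy each molecule's electronic energy is raised by the zero-point energy of its harmonic vibrations.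

The ethyl member has a reaction energy of -73.5 kcal/mol in electronic energy, the hydrogen member one of -72.0 kcal/mol; the two differ by 1.5 kcal/mol, with the ethyl member the lower.

In the zero-point-corrected energy, -67.1 kcal/mol is computed as the reaction energy of the ethyl member, -65.3 kcal/mol as that of the hydrogen member: a difference of 1.8 kcal/mol, and the ethyl member lies lower.

Run the hydrogen member's reaction forwards and the ethyl member's backwards, on paper: the energy of that exchange is the hydrogen member's reaction energy less the ethyl member's.

As the kind of energy changes, the ethyl member's reaction energy shifts by +6.4 kcal/mol, the hydrogen member's by +6.7 kcal/mol: the difference goes from +1.5 kcal/mol to +1.8 kcal/mol, a change of 0.3 kcal/mol.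

For 149 pairs from 176 reactions of the class, one reaction energy shifts by 6.2 kcal/mol and a pair's difference by 0.2 kcal/mol (median sizes); in eight pairs out of ten the difference changes by 0.5 kcal/mol at most; for the 115 pairs that can be ranked in electronic energy, the ranking in the zero-point-corrected energy is the same in 112, reversed in none and too close to call in 3; this pair was itself counted.

For one more pair from the class, take the difference in the zero-point-corrected energy to be its value in electronic energy: within 0.5 kcal/mol of that value eight times out of ten; in 112 of the 115 ranked pairs the lower member stays the same; for a single reaction energy the median shift is 6.2 kcal/mol, two times the difference's 0.2 kcal/mol or more; whether the harmonic treatment is right in itself, these counts do not say.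

In this pair the difference changes by 0.3 kcal/mol, within the rule's 0.5 kcal/mol; the ethyl member stays the lower member, in electronic energy and in the zero-point-corrected energy.

How often such an estimate holds was counted on some computed cases of the class; for further cases it may hold less often.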